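`N#Cc1ccc(-[n:2]2[n:9][c:5](-c3ccccc3)[o:4][c:1]2=O)cc1`

Two bonds have to break, C5-O4 and N2-C1, and the reaction as drawn is `N#Cc1ccc(-[n:2]2[n:9][c:5](-c3ccccc3)[o:4][c:1]2=O)cc1>>N#Cc1ccc([N-:2][N+:9]#[C:5]c2ccccc2)cc1.O=[C:1]=[O:4]`. The step drawn here, read from left to right, is a loss of carbon dioxide from a 1,3,4-oxadiazol-2(3H)-one to a nitrile imine.

The reactant is a five-membered ring of two nitrogens, one oxygen and two carbons, and it carries two aryl groups. Within the ring, N2 is bonded to N9 and to C1, O4 is bonded to C5 and to C1, and N9 is bonded to C5. N2 carries a para-cyanophenyl group, C5 a phenyl group, and C1 an unlabelled carbonyl oxygen outside the ring, while N9 and O4 carry no substituent.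

The product side holds two separate molecules. One is carbon dioxide, built from C1, O4 and that carbonyl oxygen. The other is the nitrile imine, an open chain in which N2 and N9 link the para-cyanophenyl group to C5 and its phenyl group. No pair of atoms unbonded in the reactant is bonded in the products. C1-O4 rises to a double bond, and C1 ends doubly bonded to both of its oxygens. C5-N9 is drawn as a triple bond in the nitrile imine, and C5 has two neighbours there, N9 and the phenyl ring. N2 also has two neighbours, N9 and the para-cyanophenyl ring. Where the reactant is drawn uncharged, the nitrile imine has a formal positive charge on N9 and a formal negative charge on N2.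

By reaction energy is meant the difference between the separate, relaxed molecules of the two sides; one set of geometries, optimised at B3LYP-D3(BJ)/def2-SVP, serves both levels; all energies are electronic energies in the gas phase. For this step the calculation gives a reaction energy of 42.1 kcal/mol at B3LYP-D3(BJ)/def2-SVP and of 34.3 kcal/mol at B3LYP-D3(BJ)/def2-TZVP, a shift of -7.8 kcal/mol. Over 111 counted steps of this class, the median shift is -7.5 kcal/mol, with eight of ten between -7.9 kcal/mol and -6.9 kcal/mol; among those counted, this step lies inside that span. On a further step of the class, take 7.5 kcal/mol off its reaction energy at B3LYP-D3(BJ)/def2-SVP to estimate the one at B3LYP-D3(BJ)/def2-TZVP, usually to within 0.6 kcal/mol, as far as that span reaches from the median; the margin tells how well the one level can stand in for the other in this class, not how accurate either is. For this step the rule yields 42.1 kcal/mol less 7.5 kcal/mol, that is 34.6 kcal/mol; the calculation at B3LYP-D3(BJ)/def2-TZVP has 34.3 kcal/mol, 0.3 kcal/mol away, inside the margin.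

How often such an estimate holds was counted on some computed cases of the class; for further cases it may hold less often.

B3LYP-D3(BJ)/def2-TZVP puts this step's reaction energy too low: on the same geometries ωB97M-V/def2-TZVP gives +46.5 kcal/mol.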